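Student: How high is the barrier of this step, and what margin do I keep on a further one of its kind?

Tutor: Start with the drawing, `COc1ccc(/[N:2]=[CH:4]/[C:5](C)=[N+:1]=[N-:6])cc1>>COc1ccc(-[n:2]2[cH:4][c:5](C)[n:1][n:6]2)cc1`. The imine nitrogen N2 carries a para-methoxyphenyl group, and its partner in the double bond, C4, carries one hydrogen. Next to C4 stands C5, the diazo carbon, which carries a methyl group and is doubly bonded to N1. N1 holds the formal positive charge and is doubly bonded in turn to the end atom N6, which holds the formal negative charge. As drawn, from left to right, this step is a ring closure of an alpha-diazoimine to a 1,2,3-triazole. The reactant is an open chain of five atoms, N2, C4, C5, N1 and N6, with N2 and N6 at its two ends. N2-N6 forms, joining those ends, and a five-membered ring closes. N2-C4 and C5-N1 drop to single bonds, and C4-C5 rises to a double bond. N2 now bears the para-methoxyphenyl group, C4 and N6; the product carries no formal charge. In this class one molecule passes through the saddle point; its barriers here are measured from the minimum at the reactant end of the path, at B3LYP-D3(BJ)/def2-SVP, gas phase, on that level's own geometries and harmonic frequencies. The zero-point energy is the vibrational energy left at absolute zero; the saddle point's share less the starting point's is added to the electronic barrier. In electronic energy the barrier is 6.6 kcal/mol, with zero-point energy 6.3 kcal/mol: this step's correction comes to -0.3 kcal/mol. Four in five of 38 counted steps of the class show a correction from -0.3 kcal/mol to -0.1 kcal/mol, median -0.2 kcal/mol; this step's correction lies at the lower end of that range. For a further step of the class: its electronic barrier less 0.2 kcal/mol, margin 0.1 kcal/mol: enough in at least four of five counted steps. On this step the rule predicts 6.4 kcal/mol, the calculation finds 6.3 kcal/mol, 0.1 kcal/mol away, inside the margin.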